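The ring of `O=c1o[cH:5][c:7](-c2ccccc2)[cH:8][cH:6]1` has its ring oxygen on C5, a phenyl group on the neighbouring C7, and the lactone carbonyl carbon on C6. The partner `CC(=O)[C:2]#[CH:1]` has an acetyl group on C2 and a hydrogen on C1. The whole step is drawn as `O=c1o[cH:5][c:7](-c2ccccc2)[cH:8][cH:6]1.CC(=O)[C:2]#[CH:1]>>CC(=O)[C:2]1=[CH:1][C@H:6]2C(=O)O[C@@H:5]1[C:7](c1ccccc1)=[CH:8]2`. Two bonds form, C6-C1 and C5-C2, and a bridged bicyclic lactone closes.

As drawn, from left to right, this step is a Diels-Alder reaction of a 2-pyrone with an alkyne.

What might one expect from these structures? The forecaster reasoned that the lost delocalization of the ring should raise the barrier. It reasoned that the activated alkyne and the polarity match should lower it. The forecaster judged that two new sigma bonds in place of two pi bonds should release energy. It expected the lost delocalization and the bridged lactone to eat into that gain. The forecaster concluded that the step should still be clearly exothermic.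

How high is the barrier? Unless something else is named, an energy here is an electronic energy at ωB97M-V/def2-TZVP on geometries from B3LYP-D3(BJ)/def2-SVP in the gas phase, and a barrier is counted from the separated molecules. The calculation gives the step a barrier of 17.6 kcal/mol in electronic energy above the separated molecules at ωB97M-V/def2-TZVP//B3LYP-D3(BJ)/def2-SVP in the gas phase. As for the climb itself, the blind forecast of 24.0 kcal/mol for the barrier in electronic energy above the separated molecules at ωB97M-V/def2-TZVP//B3LYP-D3(BJ)/def2-SVP in the gas phase came out 6.4 kcal/mol too high.

What does the kind of energy do to that figure? With zero-point energy, the same saddle point has a barrier of 18.4 kcal/mol in electronic energy with zero-point energy above the separated molecules at ωB97M-V/def2-TZVP//B3LYP-D3(BJ)/def2-SVP in the gas phase. Enthalpy comes to a barrier of 18.0 kcal/mol in enthalpy above the separated molecules at ωB97M-V/def2-TZVP//B3LYP-D3(BJ)/def2-SVP in the gas phase. The harmonic treatment of free energy yields a barrier of 30.9 kcal/mol in free energy (harmonic, 1 atm) above the separated molecules at ωB97M-V/def2-TZVP//B3LYP-D3(BJ)/def2-SVP in the gas phase.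

The treatment of low modes after Grimme gives each vibration an entropy between that of a harmonic oscillator and that of a free rotor, the softer the vibration the closer to the rotor, and it leaves zero-point energy and enthalpy harmonic. That treatment arrives at a barrier of 32.1 kcal/mol in free energy (low modes after Grimme, 1 atm) above the separated molecules at ωB97M-V/def2-TZVP//B3LYP-D3(BJ)/def2-SVP in the gas phase. The other standard state gives a barrier of 29.1 kcal/mol in free energy (harmonic, 1 M) above the separated molecules at ωB97M-V/def2-TZVP//B3LYP-D3(BJ)/def2-SVP in the gas phase. Its counterpart with the softened modes is a barrier of 30.2 kcal/mol in free energy (low modes after Grimme, 1 M) above the separated molecules at ωB97M-V/def2-TZVP//B3LYP-D3(BJ)/def2-SVP in the gas phase.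

What does the level of theory do? On the geometries optimised at B3LYP-D3(BJ)/def2-SVP, the saddle point's and those of the minima on both sides, the barrier in electronic energy above the separated molecules in the gas phase comes to 13.5 kcal/mol at B3LYP-D3(BJ)/def2-SVP, 16.3 kcal/mol at B3LYP-D3(BJ)/def2-TZVP, 16.7 kcal/mol at M06-2X/6-311+G(d,p), 17.3 kcal/mol at ωB97X-D/def2-SVP and 17.6 kcal/mol at ωB97M-V/def2-TZVP. Set against the level of the geometries, in electronic energy in the gas phase, the change from B3LYP-D3(BJ)/def2-SVP to B3LYP-D3(BJ)/def2-TZVP//B3LYP-D3(BJ)/def2-SVP raises the barrier, counted from the separated molecules, by 2.8 kcal/mol. For the second comparison, in electronic energy in the gas phase, the change from B3LYP-D3(BJ)/def2-SVP to M06-2X/6-311+G(d,p)//B3LYP-D3(BJ)/def2-SVP raises the barrier, counted from the separated molecules, by 3.2 kcal/mol. And for the third, in electronic energy in the gas phase, the change from B3LYP-D3(BJ)/def2-SVP to ωB97X-D/def2-SVP//B3LYP-D3(BJ)/def2-SVP raises the barrier, counted from the separated molecules, by 3.8 kcal/mol.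

What do continuum solvent models add? For the polar medium, going from the gas phase to a conductor-like polarizable continuum model of acetonitrile at B3LYP-D3(BJ)/def2-SVP, in electronic energy, moves the barrier, counted from the separated molecules, by 0.7 kcal/mol, which counts as about the same, and going from the gas phase to the SMD (solvation model based on density) continuum model of acetonitrile at B3LYP-D3(BJ)/def2-SVP, in electronic energy, moves the barrier, counted from the separated molecules, by 0.3 kcal/mol, which counts as about the same. For the other medium, going from the gas phase to a conductor-like polarizable continuum model of toluene at B3LYP-D3(BJ)/def2-SVP, in electronic energy, moves the barrier, counted from the separated molecules, by 0.3 kcal/mol, which counts as about the same, and going from the gas phase to the SMD (solvation model based on density) continuum model of toluene at B3LYP-D3(BJ)/def2-SVP, in electronic energy, moves the barrier, counted from the separated molecules, by 0.7 kcal/mol, which counts as about the same.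

Where does the step lead? The path ends with a -33.1 kcal/mol reaction energy in electronic energy between the minima at the two ends of the path at B3LYP-D3(BJ)/def2-SVP in the gas phase. The step also has a -36.5 kcal/mol reaction energy in electronic energy between the minima at the two ends of the path at ωB97M-V/def2-TZVP//B3LYP-D3(BJ)/def2-SVP in the gas phase. The calculation adds a -46.7 kcal/mol reaction energy in electronic energy between the separate, relaxed molecules of the two sides at ωB97M-V/def2-TZVP//B3LYP-D3(BJ)/def2-SVP in the gas phase. The blind forecast of -21.0 kcal/mol for the reaction energy in electronic energy between the separate, relaxed molecules of the two sides at ωB97M-V/def2-TZVP//B3LYP-D3(BJ)/def2-SVP in the gas phase came out 25.7 kcal/mol too high.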